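Groups at the reacting atoms first, straight from the drawing `Brc1ccc([C@H:8]([CH:1]=[CH2:3])[O:2][C:7]#[N:6])cc1>>Brc1ccc(/[CH:8]=[CH:1]\[CH2:3][N:6]=[C:7]=[O:2])cc1`: C8 carries one hydrogen, a para-bromophenyl ring, the vinyl group made up of C1 and C3, and the oxygen O2.

As drawn, from left to right, this step is a [3,3]-sigmatropic rearrangement of an allylic cyanate or thiocyanate to an isocyanate or isothiocyanate.

On the left, `[CH2:3]=[CH:1][C@H:8]([O:2][C:7]#[N:6])c1ccc(Br)cc1` is an allylic cyanate: O2 links C8 to C7, C7 is triply bonded to N6, C1 carries one hydrogen, and C3 is a methylene end. On the right, `[O:2]=[C:7]=[N:6][CH2:3]/[CH:1]=[CH:8]\c1ccc(Br)cc1` is an isocyanate, with N6 bonded to the methylene carbon C3 and the bromophenyl ring on an alkene carbon, C8. The new bond is N6-C3, and the bond that is gone is O2-C8. In the carbon chain, C1-C3 drops to a single bond and C8-C1 rises to a double bond. In the unit of oxygen, carbon and nitrogen, N6-C7 drops to a double bond and C7-O2 rises to a double bond. C8 is drawn as a stereocentre on the left and carries one hydrogen on the right. The new alkene is drawn cis, with the ring on C8 and C3 on C1 on the same side.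

The geometries come from B3LYP-D3(BJ)/def2-SVP and stay the same at both levels; reaction energies are differences between the reactant and the product, each at its lowest located minimum; the energies are electronic, in the gas phase.

For this step the calculation gives a reaction energy of -33.6 kcal/mol at B3LYP-D3(BJ)/def2-SVP and of -27.3 kcal/mol at ωB97M-V/def2-TZVP: the reaction energy shifts by +6.3 kcal/mol.

For this class (378 counted steps), shifts run from +2.3 kcal/mol to +8.8 kcal/mol in eight cases of ten, with a median of +5.6 kcal/mol; this step is among those counted and lies inside that span.

For a further step in this class, add 5.6 kcal/mol to its reaction energy at B3LYP-D3(BJ)/def2-SVP to estimate the one at ωB97M-V/def2-TZVP, with a margin of 3.3 kcal/mol (how far the span above reaches from its median); the margin is on the shift between the two levels alone, not on how accurate either level is.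

Worked on this step, -33.6 kcal/mol plus 5.6 kcal/mol makes -28.0 kcal/mol, against -27.3 kcal/mol at ωB97M-V/def2-TZVP, a gap of 0.7 kcal/mol, inside the margin.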